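`CC/[CH:2]=[N+:1](/C)[O-:6].FC(F)(F)[C:3]#[CH:5]>>CC[C@@H:2]1[N:1](C)[O:6][CH:5]=[C:3]1C(F)(F)F`

`CC(=O)/[CH:2]=[N+:1](/C)[O-:6].FC(F)(F)[C:3]#[CH:5]>>CC(=O)[C@@H:2]1[N:1](C)[O:6][CH:5]=[C:3]1C(F)(F)F`

One class holds both reactions shown: taken from left to right as drawn, either one is a 1,3-dipolar cycloaddition of a nitrone to an alkyne.

The single change between the two structures is the group on C2: the ethyl member has an ethyl group there, the acetyl member an acetyl group. On the left-hand side of each reaction stand two molecules. One is the nitrone, with a C2-N1 double bond, a methyl group and O6 on N1, and a hydrogen and the varied group on C2; N1 carries a plus charge and O6 a minus charge. The other is the alkyne, with a triple bond between C3 and C5, a trifluoromethyl group on C3 and a hydrogen on C5. On the right-hand side stands one molecule, a ring of five atoms: N1, C2, C3, C5 and O6, with the formal charges gone. The new bonds are C2-C3 and O6-C5. No bond between two atoms is lost outright: C2-N1 drops to a single bond, and C3-C5 is a double bond on the right. The varied group sits directly on C2, one of the atoms whose bonds change, on both sides: at the end of the double bond on the left, on the ring carbon between N1 and C3 on the right.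

The same structures, optimised at B3LYP-D3(BJ)/def2-SVP, are used for both kinds of energy, and the harmonic frequencies come from that level; lower means further towards the negative; at 1.0 kcal/mol or less apart, two reaction energies are too close to call; the level B3LYP-D3(BJ)/def2-SVP and the gas phase are common to the four reaction energies; for both members the reaction energy is taken between the separate, relaxed molecules of the two sides, right-hand side less left-hand side; each free energy is that of ideal gases at 1 atm and 298.15 K; a product that is one molecule has less free motion than the two reactants had, and only the free energy counts that loss of entropy. The reaction energies in electronic energy are -58.3 kcal/mol (the ethyl member) and -54.7 kcal/mol (the acetyl member); the ethyl member's reaction energy is the lower of the two, by 3.6 kcal/mol. The ethyl member has a reaction energy of -41.9 kcal/mol in free energy, the acetyl member one of -39.3 kcal/mol, so that the ethyl member lies 2.6 kcal/mol lower. Subtracting the ethyl member's reaction energy from the acetyl member's gives the energy of a formal exchange: the acetyl member's reaction forwards, the ethyl member's backwards. On going from electronic energy to free energy the reaction energy of the ethyl member shifts by +16.4 kcal/mol, the one of the acetyl member by +15.4 kcal/mol; the difference was +3.6 kcal/mol and becomes +2.6 kcal/mol: a change of 1.0 kcal/mol. The count for this class covers 299 pairs built from 305 reactions: signs aside, the median is 16.8 kcal/mol for a reaction energy's shift and 0.5 kcal/mol for a difference's change, and 1.1 kcal/mol bounds the change in eight pairs out of ten; a lower member can be named in electronic energy in 191 pairs: in free energy the same member is lower in 175, the other in none, and the call is too close in 16; this pair is part of that count. If a further pair from the class is to be judged, the difference in electronic energy serves as the estimate in free energy, to within 1.1 kcal/mol eight times out of ten; the ranking is kept in 175 of 191 ranked pairs; one reaction energy alone shifts by 16.8 kcal/mol in the median, at least double the 0.5 kcal/mol of a difference; the accuracy of the harmonic treatment is not what these counts test. For this pair the rule is off by 1.0 kcal/mol, a miss within the 1.1 kcal/mol that covers eight pairs in ten; in electronic energy as in free energy, the lower reaction energy belongs to the ethyl member.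

How often such an estimate holds was counted on some computed cases of the class; for further cases it may hold less often.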